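Look first at what the structures show you: `[N-:4]=[N+:3]=[O:5].C[Si](C)(C)C[C:6]#[CH:7]>>C[Si](C)(C)C[c:6]1[o:5][n:3][n:4][cH:7]1`. What sits on the reacting atoms? C7 carries a hydrogen and nothing else. C6 carries a methylene group, and that methylene carries the trimethylsilyl group. On the other partner, N4 and O5 are the two ends of a three-atom chain with N3 in the middle.

As drawn, from left to right, this step is a 1,3-dipolar cycloaddition of nitrous oxide to an alkyne.

Two bonds form, O5-C6 and N4-C7. The product carries a five-membered ring.

How high should the climb be? The forecaster reasoned that nitrous oxide is an exceptionally poor dipole. The forecaster argued that its two pi systems are very stable and that it must bend considerably on the way up. The forecaster thought the alkyne offers no real activation. The forecaster concluded that the climb would be a costly one.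

And the whole step? The forecaster reasoned that one carbon-carbon pi bond and one nitrogen-oxygen pi bond would be traded for two new sigma bonds and a new ring. The forecaster expected the weak oxygen-nitrogen single bond to temper that gain, and it expected the stability given up by the dipole to do the same. Even so, the step should still run clearly downhill.

Now you need numbers. For everything that comes next, unless the sentence names something else, read every energy as electronic energy at ωB97M-V/def2-TZVP on geometries from B3LYP-D3(BJ)/def2-SVP in the gas phase and every barrier as measured from the separated molecules.

What does the saddle point cost? The calculation gives a barrier of 27.9 kcal/mol at ωB97M-V/def2-TZVP//B3LYP-D3(BJ)/def2-SVP in the gas phase, in electronic energy, above the separated molecules. The blind forecast of 31.0 kcal/mol for the barrier in electronic energy above the separated molecules at ωB97M-V/def2-TZVP//B3LYP-D3(BJ)/def2-SVP in the gas phase came out 3.1 kcal/mol too high.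

Where do you count from? The two partners also form a complex, and that minimum is a starting point of its own. From it the path shows a barrier of 31.4 kcal/mol at ωB97M-V/def2-TZVP//B3LYP-D3(BJ)/def2-SVP in the gas phase, in electronic energy, above the complex of the two partners.

How far apart do the two zeros lie? Counted from the complex of the two partners the barrier in electronic energy at B3LYP-D3(BJ)/def2-SVP in the gas phase is 5.1 kcal/mol higher than counted from the separated molecules. Keep basis-set superposition in mind: with a double-zeta basis, partners that sit close use each other's basis functions, so the complex and the saddle point both come out a few kcal/mol too low relative to the separated molecules.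

What happens when you change the level? On the geometries optimised at B3LYP-D3(BJ)/def2-SVP, the saddle point's and those of the minima on both sides, the barrier in electronic energy above the separated molecules in the gas phase comes to 21.8 kcal/mol at B3LYP-D3(BJ)/def2-SVP, 19.7 kcal/mol at B3LYP-D3(BJ)/6-31G(d), 22.5 kcal/mol at PBE0-D3(BJ)/def2-SVP, 25.2 kcal/mol at PBE0-D3(BJ)/def2-TZVP and 27.9 kcal/mol at ωB97M-V/def2-TZVP. Now take the changes one at a time. In electronic energy in the gas phase, the change from B3LYP-D3(BJ)/def2-SVP to B3LYP-D3(BJ)/6-31G(d)//B3LYP-D3(BJ)/def2-SVP lowers the barrier, counted from the separated molecules, by 2.1 kcal/mol. Next, in electronic energy in the gas phase, the change from B3LYP-D3(BJ)/def2-SVP to PBE0-D3(BJ)/def2-SVP//B3LYP-D3(BJ)/def2-SVP moves the barrier, counted from the separated molecules, by 0.7 kcal/mol: the two values count as about the same. Then, in electronic energy in the gas phase, the change from B3LYP-D3(BJ)/def2-SVP to PBE0-D3(BJ)/def2-TZVP//B3LYP-D3(BJ)/def2-SVP raises the barrier, counted from the separated molecules, by 3.4 kcal/mol.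

Where does the step lead? The path ends with a reaction energy of -43.4 kcal/mol at ωB97M-V/def2-TZVP//B3LYP-D3(BJ)/def2-SVP in the gas phase, in electronic energy, between the minima at the two ends of the path. The geometry's own level has a reaction energy of -41.7 kcal/mol at B3LYP-D3(BJ)/def2-SVP in the gas phase, in electronic energy, between the minima at the two ends of the path. The two sides show a reaction energy of -46.9 kcal/mol at ωB97M-V/def2-TZVP//B3LYP-D3(BJ)/def2-SVP in the gas phase, in electronic energy, between the separate, relaxed molecules of the two sides. The blind forecast of -32.0 kcal/mol for the reaction energy in electronic energy between the separate, relaxed molecules of the two sides at ωB97M-V/def2-TZVP//B3LYP-D3(BJ)/def2-SVP in the gas phase came out 14.9 kcal/mol too high.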